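Let me take this one step at a time. I begin at the reactant end, with the structures as drawn. The reaction is `N=[C:7]=[CH2:3].C[CH2:4][NH:5]N>>[H]/N=[CH:7]\[CH3:3].C/[CH:4]=[N:5]/N`. One partner is `C=C=N`. The other is `CCNN`.

I read the labels. C7 is the middle atom of a chain of three heavy atoms. It has a double bond to C3, a methylene end, and a double bond to a nitrogen. C4 carries a methyl group and H4, and it is joined to N5. N5 carries H5 and an amino group. That is all I need from the left side.

Now the right side. The products are `[H]/N=[CH:7]\[CH3:3]` and `C/[CH:4]=[N:5]/N`. H4 has moved from C4 to C7. H5 has moved from N5 to C3. I write that down bond by bond. C7-H4 forms. C3-H5 forms. C4-H4 breaks. N5-H5 breaks. C4-N5 rises to a double bond. C3-C7 drops to a single bond. So two bonds form and two break. The reacting atoms form a ring of six atoms at the transition state: C3, C7, H4, C4, N5 and H5. I commit to that list.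

I fix the terms now. Unless something else is named, an energy here is an electronic energy at B3LYP-D3(BJ)/def2-SVP in the gas phase, and a barrier is counted from the complex of the two partners. Bond orders are Wiberg bond orders in the IAO basis.

H4 and H5 are the atoms to watch, and 2% into the stretch of the path in which the bonds change, the electronic energy at B3LYP-D3(BJ)/def2-SVP in the gas phase stands at 21.0 kcal/mol above the complex of the two partners; C7-H4 is 1.95 Å long (bond order 0.04), C3-H5 is 1.86 Å long (0.06), C4-H4 is 1.11 Å long (0.89), N5-H5 is 1.03 Å long (0.85).

Where does the transition state lie? The transition state comes at 43% of the stretch of the path in which the bonds change. How far have the bond changes come there? Judged by how far the bond changes have come, the transition state is central. How high is it? The calculation gives a barrier of 44.6 kcal/mol in electronic energy above the complex of the two partners at B3LYP-D3(BJ)/def2-SVP in the gas phase. Beside it stands a barrier of 52.5 kcal/mol in electronic energy above the complex of the two partners at ωB97M-V/def2-TZVP//B3LYP-D3(BJ)/def2-SVP in the gas phase. Along the path the bonds change in one stage.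

I stay at the saddle point. How do N5-H5 and C3-H5 stand there? At the transition state, N5-H5 and C3-H5 are about equally far along. I read all four bonds to hydrogen at this spot: C7-H4, C3-H5, C4-H4 and N5-H5. 43% into the stretch of the path in which the bonds change, the electronic energy at B3LYP-D3(BJ)/def2-SVP in the gas phase stands at 44.6 kcal/mol above the complex of the two partners; C7-H4 is 1.52 Å long (bond order 0.32), C3-H5 is 1.37 Å long (0.46), C4-H4 is 1.26 Å long (0.60), N5-H5 is 1.30 Å long (0.46). At 43% of that stretch the path is not yet at its end: the energy there lies 63.3 kcal/mol above the minimum at the product end of the path. Then comes a reaction energy in electronic energy between the minima at the two ends of the path at B3LYP-D3(BJ)/def2-SVP in the gas phase that comes to -18.7 kcal/mol.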